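`O=[C:4]=[CH:9]F.FC(F)(F)C=[C:5]=[O:3]`

The bonds to be made are C9-C5 and C4-O3, and neither is present in the two molecules of `O=[C:4]=[CH:9]F.FC(F)(F)C=[C:5]=[O:3]>>O=[C:4]1[C@H:9](F)/[C:5](=C/C(F)(F)F)[O:3]1`. The step drawn here, read from left to right, is a [2+2] cycloaddition of two ketenes to a 4-alkylidene beta-lactone (the diketene type).

One reactant, `O=[C:4]=[CH:9]F`, is fluoroketene. Its central carbon, C4, carries a double bond to an unlabelled oxygen and a double bond to C9. C9 carries one fluorine and one hydrogen. The other reactant, `[O:3]=[C:5]=CC(F)(F)F`, is trifluoromethylketene. Its central carbon, C5, carries a double bond to the oxygen O3 and a double bond to an unlabelled carbon, and that carbon carries one hydrogen and the trifluoromethyl group.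

The two ketenes react through different double bonds. In fluoroketene the reacting bond is the carbon-carbon double bond, C9-C4, and the double bond from C4 to the unlabelled oxygen stays as drawn. In trifluoromethylketene the reacting bond is the carbon-oxygen double bond, C5-O3, and the double bond from C5 to the unlabelled carbon stays as drawn.

C9-C5 forms between the carbon that bears the fluorine and the central carbon of trifluoromethylketene. C4-O3 forms between the central carbon of fluoroketene and the oxygen of trifluoromethylketene. C9-C4 drops to a single bond. C5-O3 drops to a single bond. Neither of these two bonds is lost, and no atom leaves either molecule.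

The product, `O=[C:4]1[O:3]/[C:5](=C\C(F)(F)F)[C@H:9]1F`, has a new four-membered ring made up of C4, C9, C5 and O3. On that ring C4 bears a carbonyl oxygen, C9 is a stereocentre with its fluorine and hydrogen, and C5 bears an exocyclic double bond to the carbon with the trifluoromethyl group.

In this class two molecules meet at the saddle point; level, geometries and harmonic frequencies: B3LYP-D3(BJ)/def2-SVP; ideal gases, 298.15 K, 1 atm each; barriers count from the separated molecules. The Gibbs free energy of activation is the electronic barrier plus the changes in zero-point energy and thermal enthalpy, plus the entropy term, which is minus the temperature times the change in entropy. A correction of +13.0 kcal/mol leads from 10.4 kcal/mol in electronic energy to 23.4 kcal/mol in free energy. The entropy term alone comes to +12.2 kcal/mol: at the saddle point two molecules move as one unit, and free motion has turned into vibration. 272 reactions of the class are counted: their median correction is +14.0 kcal/mol, and four of five run from +13.1 kcal/mol to +14.9 kcal/mol; here it lies under that range. A margin of 0.9 kcal/mol around the electronic barrier plus 14.0 kcal/mol took in at least four in five of these reactions: keep it for a further reaction. 10.4 kcal/mol plus 14.0 kcal/mol makes 24.4 kcal/mol; computed: 23.4 kcal/mol; the gap, 1.0 kcal/mol, lies outside the margin.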